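The drawing holds two molecules and one product: `O=c1o[cH:2][cH:7][cH:5][cH:3]1.CO/[CH:4]=[CH:9]\C>>CO[C@H:4]1[C@@H:3]2C(=O)O[C@@H:2]([CH:7]=[CH:5]2)[C@H:9]1C`. The step drawn here, read from left to right, is a Diels-Alder reaction of a 2-pyrone with an alkene. In the pyrone `O=c1[cH:3][cH:5][cH:7][cH:2]o1`, a six-membered ring, C2 sits directly on the ring oxygen and C3 sits directly on the carbonyl carbon of the ring ester group; each of them carries one hydrogen. Between them stand C7 and C5, also with one hydrogen apiece, and the ring is drawn with double bonds C7-C2 and C3-C5, joined by the single bond C5-C7. The alkene `C/[CH:9]=[CH:4]\OC` has a methoxy group on C4 and a methyl group on C9, drawn cis across C4-C9, and one hydrogen on each of these two carbons. Two bonds form: C3-C4 and C2-C9. C4-C9, C7-C2 and C3-C5 each drop to a single bond, and C5-C7 rises to a double bond. New in the product `CO[C@@H:4]1[C@H:9](C)[C@@H:2]2[CH:7]=[CH:5][C@H:3]1C(=O)O2` is a six-membered carbon ring of C2, C7, C5, C3, C4 and C9, with the ester group as a bridge from C3 to C2. C3 now bears C4 beside the carbonyl carbon, C2 bears C9 beside the ring oxygen, and the methoxy and methyl groups stand on neighbouring ring carbons. The two barriers are taken from the separated molecules; one level serves throughout, B3LYP-D3(BJ)/def2-SVP, for geometries and harmonic frequencies too; free energies are for ideal gases at 1 atm each, 298.15 K; in this class two molecules meet at the saddle point. Zero-point energy, thermal enthalpy and entropy all change on the way up; the first two changes, and minus the temperature times the third, make the electronic barrier a free energy of activation. This step's barrier goes from 13.5 kcal/mol in electronic energy to 29.0 kcal/mol in free energy: by +15.5 kcal/mol. By itself the entropy term is +14.7 kcal/mol: two molecules that moved freely are one unit at the saddle point, and that motion is now vibration. Over 180 counted steps of the class: a median correction of +15.5 kcal/mol, +14.8 kcal/mol to +16.3 kcal/mol for four in five; this step's correction lies inside that range. With only the electronic barrier of a further step in hand: add 15.5 kcal/mol, keep 0.8 kcal/mol as margin; at least four of five counted steps lay inside. On this step the rule predicts 29.0 kcal/mol, the calculation finds 29.0 kcal/mol, 0.0 kcal/mol away, inside the margin.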